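Note to self, reading the drawing: in `C[C:1](C)=[S+:7][O-:8].FC(F)[C:5]1=[CH:2]CCC1>>C[C:1]1(C)[S:7][O:8][C@@:5]2(C(F)F)CCC[C@@H:2]12`, C1 of the left partner bears two methyl groups and is doubly bonded to S7, and S7, formally positive, is bonded to O8, formally negative. The right partner is a cyclopentene: C5 bears a difluoromethyl group, C2 bears one hydrogen, and C2 and C5 are the two ends of the ring's double bond.

The step drawn here, read from left to right, is a 1,3-dipolar cycloaddition of a sulfine (a thiocarbonyl oxide) to an alkene.

The group on the reacting carbon of the ring sits under the dipole's middle atom, and the ring that holds the reacting double bond points away from that atom.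

The right side shows one neutral molecule that contains every atom of both partners. New bonds: C1-C2 joins the dimethyl carbon of the sulfine to the hydrogen-bearing alkene carbon, and O8-C5 joins the oxygen to the carbon with the difluoromethyl group. C1-S7 drops to a single bond. C2-C5 drops to a single bond. The formal charges on S7 and O8 are gone, and sulfur now has two single bonds, to C1 and O8. The new ring has five members, C1, S7, O8, C5 and C2, and it is fused to the carbocycle along the edge between C2 and C5. The drawing gives both fusion carbons a defined configuration, with the difluoromethyl group on the one bonded to O8.

Both levels are run on one set of geometries, from B3LYP-D3(BJ)/def2-SVP; reaction energies are differences between the separate, relaxed molecules of the two sides; the comparison is of electronic energies in the gas phase.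

For this step the calculation gives a reaction energy of -41.4 kcal/mol at B3LYP-D3(BJ)/def2-SVP and of -22.4 kcal/mol at B3LYP-D3(BJ)/def2-TZVP; that is a shift of +19.0 kcal/mol.

Within the class, over 512 counted steps, the same change of level shifts the reaction energy by +18.3 kcal/mol in the median, by +17.3 kcal/mol to +19.8 kcal/mol in eight of ten; this step is not among those counted; it lies inside that span.

With a further step of this class in hand, its reaction energy at B3LYP-D3(BJ)/def2-SVP plus 18.3 kcal/mol stands for the one at B3LYP-D3(BJ)/def2-TZVP, usually to within 1.5 kcal/mol (how far the span above reaches from its median); it is the shift's spread that the margin measures: how near either level comes to the true value is another matter.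

For this step the rule yields -41.4 kcal/mol plus 18.3 kcal/mol, that is -23.1 kcal/mol, against -22.4 kcal/mol at B3LYP-D3(BJ)/def2-TZVP, a gap of 0.7 kcal/mol, inside the margin.

How often such an estimate holds was counted on some computed cases of the class; for further cases it may hold less often.

For steps of this kind the more reliable ωB97M-V/def2-TZVP puts the reaction energy about 10 kcal/mol lower than B3LYP-D3(BJ)/def2-TZVP does, which would make it about -32 kcal/mol for this step.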